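`C[C:7](Cl)=[CH2:6].Fc1cc(F)cc([C:8](=[O:2])[O:10][OH:9])c1`

In both reactions the alkene carries a methyl group and one further group on C7, and C6 is a bare methylene end. The alkene of the chloro member is `C=C(C)Cl`, that of the nitro member is `C=C(C)[N+](=O)[O-]`, and both meet the same peroxy acid, `O=C(OO)c1cc(F)cc(F)c1`. As drawn, the chloro reaction is `C[C:7](Cl)=[CH2:6].Fc1cc(F)cc([C:8](=[O:2])[O:10][OH:9])c1>>C[C@:7]1(Cl)[CH2:6][O:9]1.Fc1cc(F)cc([C:8]([OH:2])=[O:10])c1`; the nitro reaction differs in the group on C7 alone. C6-O9 and C7-O9 form, O9-O10 and O9-H9 break, and H9-O2 forms. The varied group stands on C7, an atom that gains a bond to O9.

The forecaster reasoned that the peroxy acid would act as an electrophile and that its barrier would depend on how much electron density the double bond could offer. It reasoned that chlorine would withdraw mildly by induction and would donate a lone pair back into the pi system. A nitro group was expected to pull pi density strongly out of the double bond. The forecaster concluded that the chloro member should have the lower barrier. The forecaster guessed a size for the gap as well.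

Energies are given in electronic energy at ωB97M-V/def2-TZVP//B3LYP-D3(BJ)/def2-SVP in the gas phase, unless something else is named, and a barrier is counted from the separated molecules. For the order of the two members, the blind forecast that the chloro member would have the lower barrier holds: the barrier in electronic energy above the separated molecules at ωB97M-V/def2-TZVP//B3LYP-D3(BJ)/def2-SVP in the gas phase for the nitro member, 28.3 kcal/mol, is higher than that for the chloro member, 23.8 kcal/mol. As for the size of the gap, the blind forecast of 5.0 kcal/mol for the gap by which the chloro member would lie below the other, both barriers taken in electronic energy above the separated molecules at ωB97M-V/def2-TZVP//B3LYP-D3(BJ)/def2-SVP in the gas phase, came out 0.5 kcal/mol too large, which counts as a hit. Between the two members, the barrier in electronic energy above the separated molecules at ωB97M-V/def2-TZVP//B3LYP-D3(BJ)/def2-SVP in the gas phase of the nitro member lies 4.5 kcal/mol above that of the chloro member.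

What happens at each transition state then? The transition state is early in both members. By bond order is meant the Wiberg bond order in the IAO basis, by charge the IAO charge, at B3LYP-D3(BJ)/def2-SVP. The varied group stands on C7, and the bond closing on that atom is C7-O9. How far has it come in each member? The two members are about the same in the share of its change in bond order that C7-O9 has made, the share of its change in bond order that O9-H9 has made, the share of its change in bond order that O9-O10 has made and the charge on H9, all at the transition state.

At the other alkene carbon the bond is C6-O9. In the calculation, C6-O9 has made 43% of its change in bond order at the transition state of the chloro member, while C6-O9 has made 48% of its change in bond order at the transition state of the nitro member. The two alkene carbons can also be compared within each member. At the transition state of the chloro member, C6-O9 is further along than C7-O9, and C6-O9 is further along than C7-O9 at the transition state of the nitro member. The breaking bond O9-O10 can be held against these two. At the transition state of the chloro member, O9-O10 is further along than C7-O9, and at the transition state of the nitro member, O9-O10 is further along than C7-O9. C6-O9 and O9-O10 are about equally far along at the transition state of the nitro member.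

Charges on the reacting atoms come next, member against member. On the methylene carbon, the charge on C6 at the transition state of the nitro member, -0.14 e, is more positive than that at the transition state of the chloro member, -0.19 e. On the two oxygens of the breaking bond, the charge on O9 at the transition state of the chloro member, -0.37 e, is more negative than that at the transition state of the nitro member, -0.34 e, and the charge on O10 at the transition state of the chloro member, -0.35 e, is more negative than that at the transition state of the nitro member, -0.32 e.

At the end of the step, the reaction energy in electronic energy between the separate, relaxed molecules of the two sides at ωB97M-V/def2-TZVP//B3LYP-D3(BJ)/def2-SVP in the gas phase for the chloro member, -51.4 kcal/mol, and that for the nitro member, -50.8 kcal/mol, are about the same. The calculation also has a second pair of barriers, and the barrier in electronic energy above the separated molecules at B3LYP-D3(BJ)/def2-SVP in the gas phase for the chloro member, 12.1 kcal/mol, is lower than that for the nitro member, 15.6 kcal/mol.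

That leaves the hydrogen. H9 moves from O9 to O2 in the same step. At the transition state of the chloro member, H9-O2 and O9-H9 are about equally far along. At the transition state of the nitro member, C7-O9 and H9-O2 are about equally far along. Set side by side, the share of its change in bond order that H9-O2 has made at the transition state of the nitro member, 22%, is larger than that at the transition state of the chloro member, 10%. Does the barrier go along with the share of its change that H9-O2 has made?

In this pair the lower barrier in electronic energy above the separated molecules at ωB97M-V/def2-TZVP//B3LYP-D3(BJ)/def2-SVP in the gas phase goes with the smaller share of its change in bond order that H9-O2 has made at the transition state.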